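Let us begin with what the forecaster has in front of it: the structures, the bonds that change, the level, the medium and the question. What it cannot see is any energy, any length or any charge from the calculation. We write the step on the board:

`FC(F)(F)c1c2n(cc(c1)-c1ccoc1)[c:4]([Cl:6])c(C(N1CCC(N3C(=O)CCC3)CC1)=O)n2.c1ccc[c:9]([O-:3])c1>>FC(c1c2n(cc(c1)-c1cocc1)[c:4](c(n2)C(=O)N1CCC(N2C(CCC2)=O)CC1)[O:3][c:9]1ccccc1)(F)F.[Cl-:6]`

As drawn, the step is an attack of an anionic nucleophile at an aromatic carbon that carries a halogen.

Let us read the drawing. The substrate is a fused system of a five-membered ring and a six-membered ring. The six-membered ring carries a trifluoromethyl group and a furan ring, and the five-membered ring carries a carboxamide whose nitrogen belongs to a piperidine ring. C4 bears Cl6, and its two ring neighbours are the carbon with the carboxamide and the nitrogen shared by both rings. The phenoxide has its formal negative charge on O3, which is bonded to C9. Two bonds are at stake: C4-O3 forms and C4-Cl6 breaks.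

The forecaster reasoned that C4 would be a poor electrophile because the shared nitrogen would donate into it. It judged that the carboxamide and the imine nitrogen would share the incoming charge, but it was mistaken about the imine nitrogen, since of the two only the carboxamide can take that charge by resonance. The forecaster thought that the trifluoromethyl group should thin the electron density of the whole fused system. It reasoned that the delocalised phenoxide would be a weak nucleophile. From these points the forecaster argued toward a figure for the barrier. For the transition state it expected C4-O3 to be clearly stretched beyond its final value. It expected C4-Cl6 to be stretched as well because the departure of chloride should accompany the attack.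

Now we turn to the calculation.

The origin of both energies and geometries is a neural network potential, OrbMol v2. The zero is the complex of both partners, with gas-phase free energy (low modes after Grimme, 298 K, 1 atm), save where noted.

How high is this step? The calculation assigns it a barrier that comes to 26.1 kcal/mol. The blind forecast of 21.0 kcal/mol for the barrier came out 5.1 kcal/mol too low. For the step as a whole we note a -16.3 kcal/mol reaction energy between the two end minima, where the products stay together as one complex. The path started from a single starting conformer.

What do the bonds look like at the saddle point? The charges and the Wiberg bond orders stem from GFN2-xTB. Around the reacting centre we read a C4-O3 bond order of 0.57 in the transition state, a C4-Cl6 bond order of 0.90 and a C9-O3 bond order of 1.17. As for the two partners, the phenoxide has given up charge at the transition state, and the substrate has taken up charge at the transition state.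

Now the distances, one bond at a time. The computed saddle point shows a C4-O3 separation of 1.73 Å at the saddle point, and the product has C4-O3 of length 1.35 Å at the path's end. The blind guess of 1.85 Å for C4-O3 in the transition state ended up 0.12 Å too long. On the chlorine side, the reactant has C4-Cl6 measuring 1.70 Å at the reactant end, and the saddle point has C4-Cl6 of length 1.79 Å at the saddle point. The guess of 2.05 Å for C4-Cl6 turned out 0.26 Å too long. The potential was built to copy ωB97M-V with def2-TZVPD. To match DFT on similar steps, the energy of the saddle point was lowered by three tenths of a kcal/mol.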